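Student: How do I judge, from the drawn structures alone, how hard it is for two oxygen groups to swap places on a carbon and a nitrogen that are bonded to each other?

Let us take the problem as it is set. The reaction is `C[O:1][C@H:7](N)[NH:5][OH:6]>>C[O:1][NH:5][C@H:7](N)[OH:6]`. Asked for are the barrier of this step and the position of its transition state between the two sides. On the convention of the answer: the level is B3LYP-D3/TZVP in the gas phase and the energies are given in electronic energy, unless something else is named; a barrier is counted from the reactant as the data set optimised it on its own. The saddle point and the energies, at B3LYP-D3/TZVP, come from the RGD1 data set, which assigned the saddle point to this reaction with a trained classifier and reports no path followed from it at a DFT level; ours, on the data set's geometries, are the bond orders and charges, at B3LYP-D3(BJ)/def2-SVP.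

Read the structures before anything else. In the reactant, C7 carries the methoxy oxygen O1, an amino group and N5, and N5 carries the hydroxyl oxygen O6. In the product, O1 sits on N5 and O6 sits on C7. C7 and N5 are bonded to each other on both sides. So four bonds change: N5-O1 forms, C7-O6 forms, N5-O6 breaks and C7-O1 breaks. The reacting atoms C7, N5, O1 and O6 form a ring of four atoms at the transition state.

What height would one give such a step from the drawing? The forecaster reasoned that an exchange in a ring of four first-row atoms should suffer from poor orbital overlap. It reasoned that the amino group on C7 could feed its lone pair toward the carbon as O1 departs, which should soften the cost of breaking C7-O1. It thought that nitrogen-oxygen bonds are weak, so the loss of N5-O6 should be cheap. The forecaster concluded that the four-center geometry would outweigh these helps.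

For the climb the calculation gives a barrier in electronic energy at B3LYP-D3/TZVP in the gas phase (above the reactant as the data set optimised it on its own) that comes to 58.3 kcal/mol. On the barrier: the blind forecast of 45.0 kcal/mol for the barrier in electronic energy at B3LYP-D3/TZVP in the gas phase (above the reactant as the data set optimised it on its own) came out 13.3 kcal/mol too low. Between the two sides the calculation finds a reaction energy of -3.5 kcal/mol in electronic energy at B3LYP-D3/TZVP in the gas phase (between the molecules of the two sides, each as the data set optimised it on its own). The way back then has a reverse barrier in electronic energy at B3LYP-D3/TZVP in the gas phase (above the product as the data set optimised it on its own) that comes to 61.8 kcal/mol.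

Now the geometry of the saddle point. The forecaster expected both forming bonds to be long, since it judged the exchange to be almost symmetric in its bond types. It expected the forming carbon-oxygen contact to be the longer of the two, because it thought that carbon makes the longer bond to oxygen (a mistake, as a hydroxylamine's nitrogen-oxygen bond is normally slightly longer than an alcohol's carbon-oxygen bond) and that the amino donation would let C7 tolerate a more distant partner.

The calculated saddle point shows N5-O1 at 1.94 Å and C7-O6 at 2.10 Å and N5-O6 at 1.95 Å and C7-O1 at 2.10 Å at the transition state. On the forming bond at nitrogen: the forecast of 1.95 Å for N5-O1 came out 0.01 Å too long, which counts as a hit. On the forming bond at carbon: the forecast of 2.05 Å for C7-O6 came out 0.05 Å too short, which counts as a hit.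

How far has each bond changed at the saddle point? A word on terms: by bond order is meant the Wiberg bond order in the IAO basis, by charge the IAO charge, at B3LYP-D3(BJ)/def2-SVP on the data set's geometries. For the two forming bonds, N5-O1 has made 40% of its change in bond order at the transition state, and C7-O6 has made 19% of its change in bond order. For the two breaking bonds, N5-O6 has made 58% of its change in bond order, and C7-O1 has made 80% of its change in bond order. At carbon, C7-O1 is further along than C7-O6 at the transition state. The charges at the two oxygens are those of O1 with a charge of -0.51 e at the transition state and O6 with a charge of -0.67 e, with C7 with a charge of 0.29 e between them. Over the whole ring, the four forming and breaking bonds have made 49% of their change in bond order on average. On the position of the saddle point: this is a central transition state.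

The answer: a barrier of 58.3 kcal/mol in electronic energy at B3LYP-D3/TZVP in the gas phase (above the reactant as the data set optimised it on its own); a central transition state.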